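The reactant end of the path holds two separate molecules, and the step as drawn runs `[CH:6]#[N+:7][NH-:3].CC(C)(C)C[C:5]#[CH:4]>>CC(C)(C)C[c:5]1[nH:3][n:7][cH:6][cH:4]1`.

As drawn, from left to right, this step is a 1,3-dipolar cycloaddition of a nitrile imine to an alkyne.

One molecule, `[CH:6]#[N+:7][NH-:3]`, is a chain of three heavy atoms. C6 carries a hydrogen and is joined to N7 by a triple bond. N7 bears the formal positive charge. N3 carries a hydrogen and the formal negative charge, and a single bond joins it to N7. The other molecule, `CC(C)(C)C[C:5]#[CH:4]`, holds a triple bond between C4 and C5. C4 carries a hydrogen, and C5 carries a methylene group bonded to a tert-butyl group.

The right side of the arrow shows a ring of five atoms with that methylene group as a side chain. Two bonds form, C6-C4 and N3-C5. The hydrogen-bearing carbons C6 and C4 become neighbours. N3 keeps its hydrogen and becomes the neighbour of C5, the ring carbon with the side chain. N7 stands in the ring between N3 and C6. C6-N7 and C4-C5, drawn as triple bonds on the left, are ring bonds on the right. The formal charges on N7 and N3 are gone from the drawing on the right.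

Numbers from the calculation enter here. Unless something else is named, barriers are counted from the complex of the two partners and given in electronic energy, in the gas phase, at B3LYP-D3(BJ)/def2-SVP. Also, by bond order is meant the Wiberg bond order in the IAO basis, by charge the IAO charge. The stretch of the path in which the bonds change is the part to follow, from the reactant side onward.

Where on that stretch does the transition state lie? The transition state lies at 20% of the stretch of the path in which the bonds change.

What do C6-C4 and N3-C5 measure at that place? 20% of the way along the stretch of the path in which the bonds change, the electronic energy at B3LYP-D3(BJ)/def2-SVP in the gas phase lies 13.4 kcal/mol above the complex of the two partners; C6-C4 measures 2.28 Å (bond order 0.25), N3-C5 measures 2.49 Å (0.18).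

How high is the barrier? The calculation gives a 13.4 kcal/mol barrier above the complex of the two partners, in electronic energy at B3LYP-D3(BJ)/def2-SVP in the gas phase. Beside it stands a 14.8 kcal/mol barrier above the complex of the two partners, in electronic energy at ωB97M-V/def2-TZVP//B3LYP-D3(BJ)/def2-SVP in the gas phase.

How far have the bond changes come at the transition state? Judged by how far the bond changes have come at the transition state, 16% on average (under 40% early, over 60% late), the transition state is early; the per cent of the stretch says where it lies on the way, which is another measure. Along the path the bonds change in one stage.

What do C6-C4 and N3-C5 measure towards the other side of the stretch? 98% of the way along the stretch of the path in which the bonds change, the electronic energy at B3LYP-D3(BJ)/def2-SVP in the gas phase lies 86.3 kcal/mol below the complex of the two partners; C6-C4 measures 1.44 Å (bond order 1.27), N3-C5 measures 1.46 Å (1.17). From the point at 98% of that stretch the energy has 17.0 kcal/mol yet to fall to the minimum at the product end of the path. The step has a -103.3 kcal/mol reaction energy between the minima at the two ends of the path, in electronic energy at B3LYP-D3(BJ)/def2-SVP in the gas phase.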